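The frontier orbital energies of the two molecules come first, and they need names: partner A is `O=[S:8]1CCCC1`, which bears S8, and partner B is `[O:7]=[C:6]([O:3][OH:4])C(F)(F)F`, which bears H4, O3, O4, C6 and O7. Partner A has the HOMO of partner A at -6.0 eV at B3LYP-D3(BJ)/def2-SVP and the LUMO of partner A at 0.7 eV at B3LYP-D3(BJ)/def2-SVP. Partner B has the HOMO of partner B at -8.7 eV at B3LYP-D3(BJ)/def2-SVP and the LUMO of partner B at -1.7 eV at B3LYP-D3(BJ)/def2-SVP. Which partner gives electrons to which? The gap from the HOMO of partner B to the LUMO of partner A at B3LYP-D3(BJ)/def2-SVP, 9.4 eV, is larger than the gap from the HOMO of partner A to the LUMO of partner B at B3LYP-D3(BJ)/def2-SVP, 4.4 eV.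

The reaction as drawn is `O=[S:8]1CCCC1.FC(F)(F)[C:6](=[O:7])[O:3][OH:4]>>O=[S:8]1(=[O:4])CCCC1.FC(F)(F)[C:6]([OH:7])=[O:3]`. Partner A carries S8 in a five-membered ring, with one oxygen already on the sulfur. In partner B, the peroxide chain runs from H4 through O4 and O3 to C6. That carbon also bears the trifluoromethyl group and the carbonyl oxygen O7. The drawing demands that S8-O4 and H4-O7 form, while O4-H4 and O4-O3 break. In the same step O3-C6 rises to a double bond and C6-O7 drops to a single bond. As drawn, from left to right, this step is an oxidation of a sulfoxide to a sulfone by a peracid. The barrier is computed for the neutral sulfoxide and the neutral peracid in the gas phase, so it gives no rate, and this step alone does not show how a sulfoxide compares with its sulfide.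

Two questions stand open. Does the passage of H4 from O4 to O7 keep pace with the passage of O4 to sulfur, and does one bond change ahead of the others? To follow the bonds, a convention is needed: bond orders are Wiberg bond orders in the IAO basis and charges are IAO charges, at B3LYP-D3(BJ)/def2-SVP. The optimised saddle point has S8-O4 at 2.21 Å and H4-O7 at 1.83 Å and O4-H4 at 0.99 Å and O4-O3 at 1.73 Å at the transition state. How far has each bond come there? O4-O3 stands at 40% of its change in bond order, and S8-O4 stands at 23% of its change in bond order. H4-O7 stands at 12% of its change in bond order, and O4-H4 stands at 1% of its change in bond order. Where between reactant and product does this structure lie? The four forming and breaking bonds have made 19% of their change in bond order on average, and this is an early transition state.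

Which bond leads? Along the path S8-O4 lags behind O4-O3, and along the path O4-H4 lags behind O4-O3. The hydrogen has its own answer: along the path H4-O7 and O4-H4 change together. Does an intermediate divide the path? The path has a single stage.

What do the charges do at the sulfur? The path starts with S8 with a charge of 1.01 e at the reactant end of the path and arrives at S8 with a charge of 1.18 e at the transition state. At the oxygen that stays on the acid, it starts with O3 with a charge of -0.17 e at the reactant end of the path and arrives at O3 with a charge of -0.28 e at the transition state.

How high is the climb to this structure, and where does the step end? Unless something else is named, an energy here is an electronic energy at ωB97M-V/def2-TZVP on geometries from B3LYP-D3(BJ)/def2-SVP in the gas phase and a barrier is counted from the complex of the two partners. The calculation gives a 15.2 kcal/mol barrier at ωB97M-V/def2-TZVP//B3LYP-D3(BJ)/def2-SVP in the gas phase, in electronic energy, above the complex of the two partners. The step closes with a -83.4 kcal/mol reaction energy at ωB97M-V/def2-TZVP//B3LYP-D3(BJ)/def2-SVP in the gas phase, in electronic energy, between the minima at the two ends of the path.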